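Which bonds have to be made and broken to get from the left side to the right side of `C[N+:5](=[CH2:4])[C-:6](C#N)[C:2](C(F)(F)F)=[O:7]>>C[N:5]1[CH2:4][O:7][C:2](C(F)(F)F)=[C:6]1C#N`?

As drawn, from left to right, this step is a ring closure of an acyl azomethine ylide to a 4-oxazoline.

One bond is new on the product side: C4-O7 forms, joining the methylene carbon to the carbonyl oxygen. No pair of bonded atoms comes apart in the drawing. N5-C4 drops to a single bond, C2-O7 drops to a single bond, and C6-C2 rises to a double bond.

Now take each molecule in turn. The reactant is an open chain with two formal charges. N5 carries the plus charge and a methyl group, with a double bond to the methylene carbon C4 and a single bond to C6. C6 carries the minus charge and a cyano group, and it is bonded to the carbonyl carbon C2. C2 bears a trifluoromethyl group and has its double bond to O7.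

The product carries no formal charge and holds a five-membered ring. That ring runs through N5, C4, O7, C2 and C6. In it C4 is a methylene carbon between N5 and O7, and O7 links C4 to C2.

The comparison is of electronic energies in the gas phase; each reaction energy is taken between the reactant and the product, each at its lowest located minimum; both levels are run on one set of geometries, from B3LYP-D3(BJ)/def2-SVP. For this step the calculation gives a reaction energy of -5.0 kcal/mol at M06-2X/def2-TZVP and of -6.4 kcal/mol at ωB97M-V/def2-TZVP, a shift of -1.4 kcal/mol. Among the 55 steps counted for this class, the median shift is -1.2 kcal/mol, with eight of ten between -1.5 kcal/mol and -0.7 kcal/mol; this step is among those counted and lies inside that span. With a further step of this class in hand, the class's rule gives that step's reaction energy at ωB97M-V/def2-TZVP as the one at M06-2X/def2-TZVP less 1.2 kcal/mol, usually to within 0.5 kcal/mol, that span's farthest reach from its median; that margin is on the change of level alone. This step by the rule: -5.0 kcal/mol less 1.2 kcal/mol comes to -6.2 kcal/mol, against -6.4 kcal/mol at ωB97M-V/def2-TZVP, a gap of 0.2 kcal/mol, inside the margin; without the median shift the two values lie 1.4 kcal/mol apart.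

How often such an estimate holds was counted on some computed cases of the class; for further cases it may hold less often.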